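Read from the drawing, `C/[N:7]=[CH:3]/[CH:2]=[C:4](/c1ccncc1)[CH3:6]>>C[NH:7]/[CH:3]=[CH:2]\[C:4](c1ccncc1)=[CH2:6]` has a methyl group on N7 and a second methyl group, the carbon C6 with H6 among its hydrogens, on C4. C4 also bears a pyridine ring, joined through the ring carbon opposite the ring nitrogen. C2 and C3 carry one hydrogen each and link C4 to N7, while N7 carries no hydrogen on the reactant side. As drawn, from left to right, this step is a [1,5] sigmatropic shift of hydrogen from a methyl group, cis to the imine carbon and facing the lone pair of nitrogen, to the nitrogen of a 1-azadiene, giving a dienamine. The reactant is a neutral imine in which C3 is double-bonded to N7 and C2 is double-bonded to C4. The product is a neutral isomer of it, a secondary amine in which N7 holds its methyl group, the former H6 and C3. The bond H6-N7 is new on the product side, and the bond H6-C6 is gone, as H6 passes from C6 to N7. C3-N7 drops to a single bond and C2-C3 rises to a double bond. C4-C2 drops to a single bond and C6-C4 rises to a double bond. C6 ends as a methylene end with two hydrogens, and the pyridine ring stands on the inner carbon of that new alkene unit. The energies are electronic, in the gas phase; each reaction energy is taken between the reactant and the product, each at its lowest located minimum; the two levels differ in how the energy is computed, not in the structures: the geometries are those of B3LYP-D3(BJ)/def2-SVP. For this step the calculation gives a reaction energy of 3.5 kcal/mol at M06-2X/def2-TZVP and of 4.2 kcal/mol at ωB97M-V/def2-TZVP; the shift is +0.7 kcal/mol. Within the class, over 193 counted steps, the shift has its median at +1.1 kcal/mol; +0.6 kcal/mol to +1.5 kcal/mol holds eight of ten; this step, one of those counted, lies inside that span. As to a further step of the class, the class's rule gives that step's reaction energy at ωB97M-V/def2-TZVP as the one at M06-2X/def2-TZVP plus 1.1 kcal/mol, give or take 0.5 kcal/mol, that span's farthest reach from its median; the margin is on the shift between the two levels alone, not on how accurate either level is. For this step the rule yields 3.5 kcal/mol plus 1.1 kcal/mol, that is 4.6 kcal/mol, against 4.2 kcal/mol at ωB97M-V/def2-TZVP; the difference, 0.4 kcal/mol, is inside the margin; if the 1.1 kcal/mol is left out, the gap comes to 0.7 kcal/mol.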